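The forecaster thought first of a fragmentation tied to a hydride shift. I start there too, with the drawing in front of me: `O=[C:1]1[C@@H]2C[CH2:8][N:4]2[CH2:5]1>>O=[CH:1][C@@H]1C[CH:8]=[N+:4]1[CH2-:5]`.

I read the reactant `O=[C:1]1[C@@H]2C[CH2:8][N:4]2[CH2:5]1`. C1 is the carbonyl carbon. C5 is a methylene between C1 and N4. C8 is the other methylene on N4, and it carries H8. Three bonds must change as drawn. C1-C5 breaks. C8-H8 breaks. C1-H8 forms. That leaves the product `[CH2-:5][N+:4]1=[CH:8]C[C@H]1[CH:1]=O`, with an aldehyde, a positive N4 and a negative C5.

Now the forecaster's line of thought. The forecaster reasoned that H8 would travel as a hydride toward C1. It reasoned that C1 would become a target for it only as the bond to C5 stretched. The forecaster pictured separated charge in the product, and it expected no help from any surroundings. The reaction should therefore cost energy, and the forecaster inferred that the saddle point would lie close to the product side. Bond breaking was expected to be advanced there. The link between C1 and C5 should be essentially gone, in the forecaster's view. The hydrogen was expected to sit closer to C1 than to C8, and its old bond should be considerably stretched. For the barrier, the forecaster thought of fragmentations that create this kind of charge separation and guessed accordingly.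

I turn to the geometry. The calculation gives lengths of 1.22 Å for C1-H8 and 1.70 Å for C1-C5 and 1.94 Å for C8-H8 at the transition state. For reference, the calculation gives C1-C5 measuring 1.54 Å at the reactant end of the path and C8-H8 measuring 1.10 Å. The reacting atoms form a ring of five at the saddle point.

How far has each bond gone? A convention is needed: by bond order is meant the Wiberg bond order in the IAO basis, by charge the IAO charge, at B3LYP-D3(BJ)/def2-SVP. By the calculation, C8-H8 has covered 81% of the way to its product bond order at the transition state, and C1-H8 has covered 77% of the way to its product bond order. Then the carbon-carbon bond: C1-C5 has covered 22% of the way to its product bond order. On the sequence, along the path C1-C5 lags behind C8-H8. What moves at the saddle point? The calculation gives a single imaginary frequency of 280i cm-1, and of the stretching of the three forming and breaking bonds in the imaginary mode, C8-H8 makes up 87%.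

Now I need energies. A second convention: what follows is electronic energy at ωB97M-V/def2-TZVP on geometries from B3LYP-D3(BJ)/def2-SVP in the gas phase wherever nothing else is named, with each barrier counted from the minimum at the reactant end of the path. The calculation gives a 61.7 kcal/mol barrier in electronic energy above the minimum at the reactant end of the path at ωB97M-V/def2-TZVP//B3LYP-D3(BJ)/def2-SVP in the gas phase. For the whole step it gives a reaction energy of 28.7 kcal/mol in electronic energy between the minima at the two ends of the path at ωB97M-V/def2-TZVP//B3LYP-D3(BJ)/def2-SVP in the gas phase.

I go through the guesses one at a time. On the place of the saddle point: the blind forecast that the transition state would be late holds: the saddle point is late. On the carbon-carbon distance: the blind forecast of 2.25 Å for C1-C5 at the transition state came out 0.55 Å too long. On the departing hydrogen: the forecast of 1.45 Å for C8-H8 came out 0.49 Å too short. On the height of the climb: the blind forecast of 58.0 kcal/mol for the barrier in electronic energy above the minimum at the reactant end of the path at ωB97M-V/def2-TZVP//B3LYP-D3(BJ)/def2-SVP in the gas phase came out 3.7 kcal/mol too low.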